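A methyl group sits on each of the reacting carbons, and two ring oxygens sit on the reacting boron, in the reaction as drawn: `C[C:5]#[C:1]C.c1ccc2c(c1)O[B:9]([Br:3])O2>>C/[C:5](=[C:1](\C)[Br:3])[B:9]1Oc2ccccc2O1`.

The step drawn here, read from left to right, is a haloboration of an alkyne, boron and the halogen adding to one side over four centres.

What are the two molecules on the reactant side? The first is an alkyne of four carbons, with C5 and C1 as the pair joined by the triple bond. The second is bromocatecholborane, a five-membered ring of one boron atom, two oxygens and two benzene carbons, with a bromine atom on the boron. In this molecule the boron is B9 and the bromine is Br3.

What stands on the product side? There is one molecule, an alkene with C5-C1 as its double bond. The boron ring hangs on C5 and the bromine on C1. The two ends of the alkyne are alike as drawn, whereas C5 and C1 differ in the product.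

Which bonds are new, and which are gone? Two bonds form: C5-B9 and C1-Br3. One bond breaks: B9-Br3 is lost. C5-C1 is drawn triple on the reactant side and double on the product side.

How does the product's double bond stand as drawn? Its two methyl groups are cis to each other across C5-C1.

A reaction energy here is the product side's energy less the reactant side's, taken between the separate, relaxed molecules of the two sides; in this class two molecules become one; the level is B3LYP-D3(BJ)/def2-SVP in the gas phase, for geometries and harmonic frequencies too. The electronic reaction energy of this step, -19.9 kcal/mol, becomes -17.2 kcal/mol with zero-point energy: the correction amounts to +2.7 kcal/mol. Every vibration keeps some energy even at absolute zero, its zero-point energy; two molecules end as one, so free motion has turned into further vibrations, and the product side holds more zero-point energy. Across all classes, over 22,029 computed steps in which two molecules become one (none larger than 28 non-hydrogen atoms), the corrections have their median at +4.5 kcal/mol; +3.4 kcal/mol to +5.6 kcal/mol holds four in five; for a step whose class is not counted, that gives: electronic reaction energy plus 4.5 kcal/mol, margin 1.1 kcal/mol. That count is mostly of cycloadditions, though, and a whole class of any kind can lie outside its margin. For the 62 steps counted in this class alone the correction has a median of +2.7 kcal/mol and spans +2.4 kcal/mol to +3.1 kcal/mol in four cases of five; this step's own correction lies inside that range. For a further step of the class: add 2.7 kcal/mol to its electronic reaction energy to obtain the one with zero-point energy; margin 0.4 kcal/mol (how far that range reaches from its median); what the margin covers is the correction's spread, not the error of a reaction energy. On this step the coarser rule gives -15.4 kcal/mol against -17.2 kcal/mol computed: 1.8 kcal/mol apart, outside the coarser rule's margin of 1.1 kcal/mol. With the class's median, -19.9 kcal/mol plus 2.7 kcal/mol, the estimate for this step, -17.2 kcal/mol, meets the computed value to the tenth; on this step the class's rule is the closer of the two.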